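Student: Which number do I quote as the barrier of this step, when one saddle point comes with several?

Tutor: Start with the structures as drawn: `C[N:8]1[C:4](=O)[CH2:7][C@@:3]1(C)c1ccncc1>>C[N:8]=[C:4]=O.C[C:3](c1ccncc1)=[CH2:7]`. The reactant holds a four-membered ring. C3 bears a methyl group and a pyridine ring, and it is bonded to N8 and to the methylene carbon C7. N8 bears a methyl group, and C4 bears the carbonyl oxygen and stands between N8 and C7. Two bonds break, C7-C4 and C3-N8. C7-C3 rises to a double bond in the alkene, and N8-C4 rises to a double bond in the isocyanate.

As drawn, from left to right, this step is a [2+2] cycloreversion of a beta-lactam to an alkene and an isocyanate.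

Two questions lie open. How high is the saddle point between these structures? And what becomes of that height when the kind of energy or the starting point of the count changes?

We need a convention to begin with. What follows is electronic energy at ωB97M-V/def2-TZVP on geometries from B3LYP-D3(BJ)/def2-SVP in the gas phase, with each barrier counted from the reactant at its lowest located minimum, wherever nothing else is named. On that footing the step has a barrier that comes to 53.5 kcal/mol above the reactant at its lowest located minimum, in electronic energy at ωB97M-V/def2-TZVP//B3LYP-D3(BJ)/def2-SVP in the gas phase.

Now take the kinds of energy one at a time. Zero-point energy is the vibrational energy that a molecule keeps even in its lowest state. With that term included, the step has a barrier that comes to 51.1 kcal/mol above the reactant at its lowest located minimum, in electronic energy with zero-point energy at ωB97M-V/def2-TZVP//B3LYP-D3(BJ)/def2-SVP in the gas phase. Enthalpy brings a barrier that comes to 51.2 kcal/mol above the reactant at its lowest located minimum, in enthalpy at ωB97M-V/def2-TZVP//B3LYP-D3(BJ)/def2-SVP in the gas phase. Free energy in its harmonic form brings a barrier that comes to 51.2 kcal/mol above the reactant at its lowest located minimum, in free energy (harmonic, 1 atm) at ωB97M-V/def2-TZVP//B3LYP-D3(BJ)/def2-SVP in the gas phase. The treatment of low modes is the next choice, and with it the step has a barrier that comes to 51.0 kcal/mol above the reactant at its lowest located minimum, in free energy (low modes after Grimme, 1 atm) at ωB97M-V/def2-TZVP//B3LYP-D3(BJ)/def2-SVP in the gas phase.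

Changing the standard state comes next. The harmonic treatment then gives a barrier that comes to 51.2 kcal/mol above the reactant at its lowest located minimum, in free energy (harmonic, 1 M) at ωB97M-V/def2-TZVP//B3LYP-D3(BJ)/def2-SVP in the gas phase. The treatment of low modes then gives a barrier that comes to 51.0 kcal/mol above the reactant at its lowest located minimum, in free energy (low modes after Grimme, 1 M) at ωB97M-V/def2-TZVP//B3LYP-D3(BJ)/def2-SVP in the gas phase.

Where does the count start? Each number so far starts at the reactant at its lowest located minimum. The minimum at the reactant end of the path is a starting point of its own, and from it the step has a barrier that comes to 53.5 kcal/mol above the minimum at the reactant end of the path, in electronic energy at ωB97M-V/def2-TZVP//B3LYP-D3(BJ)/def2-SVP in the gas phase.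

And where does the step lead? The step carries a reaction energy of 13.0 kcal/mol between the minima at the two ends of the path, in electronic energy at ωB97M-V/def2-TZVP//B3LYP-D3(BJ)/def2-SVP in the gas phase. The calculation also reports a reaction energy of 10.3 kcal/mol between the minima at the two ends of the path, in electronic energy at B3LYP-D3(BJ)/def2-SVP in the gas phase.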